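Begin with the groups that flank each moving bond, the atoms the two rings must carry past one another. Here is `Fc1cc[c:8](-[c:7]2nn3c(NC4CCCC4)ccc[c:2]3[c:1]2-[c:3]2[c:5](F)ncc[cH:6]2)cc1`, compound P, in which C1-C3 joins a fluoropyridine ring to the five-membered half of a fused pair of rings, whose six-membered half carries a cyclopentylamino group on its far side. Around C1-C3 of compound P, C5 bears a fluorine, C6 bears a hydrogen, C7 bears an aryl ring and C2 belongs to a fused ring. The aryl ring on C7 is a para-fluorophenyl group, tied on through C8-C7. Beside it stands `COc1ccc(C2=[N:15][n:13]3c(n[n:10][c:12]3-[c:14]3[c:9]([F:17])ccc[cH:16]3)SC2)cc1O[C@@H]1CCOC1`, compound Q, in which C12-C14 joins a fluorophenyl ring to a triazole ring, and that triazole shares an edge with a six-membered ring holding sulfur, with N15 bonded to N13. Of the four atoms beside the axis of compound Q, N10 is bare, N13 belongs to a fused ring, C16 bears a hydrogen and C9 bears a fluorine. Each axis links a five-membered ring to a six-membered ring, and each six-membered ring carries one fluorine and one hydrogen on its flanks. The difference lies on the five-membered side: compound P presents carbon on both flanks, compound Q presents nitrogen on both, and only compound P has a free aryl ring standing on a flank atom. In each the step is a turn about the bond between two aromatic rings, through the flat form. Where do the numbers come from? The source of geometries and energies is OrbMol v2 (a neural network potential). Take compound P now and follow its rings as they turn. At the top C7 of compound P faces C6 and C2 faces C5. At the outset the twist of one ring against the other of compound P is about 50°, at the top 0°, at the finish about 50°. What does the hydrogen on C6 meet on its way past? Where C7 of compound P passes C6, the nearest approach is C8···H6 at 2.22 Å. Watch the para-fluorophenyl group in that moment. The group joined through C8-C7 of compound P turns as well. Barriers count from the starting form, as gas-phase electronic energy. The path then crosses a saddle point 9.2 kcal/mol above the start for compound P. A single starting conformer stands behind each barrier. Now look at the far end of the path. End minus start of compound P is 0.1 kcal/mol, too little to call one the lower. The potential was trained to match ωB97M-V in def2-TZVPD. What lines up with what at the top of the other molecule? In the flat form of compound Q N13 lines up with C16, and N10 with C9. The angle between the two ring planes of compound Q goes from about 50° at the outset to 5° at the top and to about 55° at the finish. At the top the dihedral angle N13-C12-C14-C9 of compound Q comes to -173°. Now follow the two flanks in turn. At the top, where N13 of compound Q meets C16, N15···H16 is down to 2.20 Å. Where N10 of compound Q passes C9, N10···F17 closes to 2.66 Å at the top. The axis and its neighbours can be read as well. C12-C14 of compound Q is 1.47 Å at all three points. At the outset the angle C12-C14-C16 of compound Q is 121°, at the top 123°, at the finish 121°. Over this top you cross a 3.2 kcal/mol barrier for compound Q. Each molecule has a single computed transition state here, and more may exist. The end of compound Q lies at 0.6 kcal/mol against the start, which counts as level. From compound Q to compound P the barrier goes up by 6.0 kcal/mol. Put the two drawings side by side once again, with their different flanks and their different far ends, the sulfur ring in one and the cyclopentylamino group in the other. These are different molecules, so a gap in barrier need not come from the axis alone.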